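What could the forecaster see? The two structures, the list of bonds that change, the level and the medium. No energy, no length, no bond order. I start from the same place.

The reactant is `O=[C:3]=[N:4][C:2](O)=[CH2:5]`. C2 carries a hydroxyl group and a terminal methylene, C5. C2 is also joined to N4, and N4 belongs to an isocyanate group whose carbon is C3. The product is `O=[C:3]1[N:4]=[C:2](O)[CH2:5]1`, a ring of four atoms as drawn. I read off the changes. C5-C3 forms. C2-C5 drops to a single bond. C2-N4 rises to a double bond. N4-C3 drops to a single bond. Four reacting atoms, one new bond, three bonds that shift.

Now the forecaster's line of thought. The forecaster reasoned that the nitrogen lone pair and the perpendicular orbitals of the cumulene would let the electrons turn corners. It expected this to ease the closure. The forecaster thought the hydroxyl group on C2 would make C5 a nucleophile toward C3. It expected the small ring and the lost cumulene conjugation to cost energy all the same. The forecaster concluded that the closure should go up in energy, and that the transition state should therefore be late. It expected C5 and C3 to be pushed close by the ring geometry, and the lateness should bring them closer still. The barrier was guessed by weighing these helps against these costs.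

I turn to the calculation, and I begin with geometry. The optimised saddle point has a C5-C3 distance of 2.06 Å at the transition state, on the way to a C5-C3 distance of 1.56 Å at the product end of the path. On that distance: the blind forecast of 2.05 Å for C5-C3 at the transition state is 0.01 Å shorter than the calculated value and counts as a hit.

Next I need an energy, and a convention for it: unless something else is named, an energy here is an electronic energy at ωB97M-V/def2-TZVP on geometries from B3LYP-D3(BJ)/def2-SVP in the gas phase, and a barrier is counted from the minimum at the reactant end of the path. The climb comes out as a 29.7 kcal/mol barrier in electronic energy above the minimum at the reactant end of the path at ωB97M-V/def2-TZVP//B3LYP-D3(BJ)/def2-SVP in the gas phase. The blind forecast of 37.0 kcal/mol for the barrier in electronic energy above the minimum at the reactant end of the path at ωB97M-V/def2-TZVP//B3LYP-D3(BJ)/def2-SVP in the gas phase lies 7.3 kcal/mol over the calculated value. Across the whole step the computed balance is a 4.9 kcal/mol reaction energy in electronic energy between the minima at the two ends of the path at ωB97M-V/def2-TZVP//B3LYP-D3(BJ)/def2-SVP in the gas phase.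

How far along are the bonds at the top? One note on terms: bond orders are Wiberg bond orders in the IAO basis and charges are IAO charges, at B3LYP-D3(BJ)/def2-SVP. The new bond shows a bond order of 0.43 for C5-C3 at the transition state, and C5-C3 has covered 44% of the way to its product bond order. The three shifting bonds show a bond order of 1.28 for C2-C5, a bond order of 1.27 for C2-N4 and a bond order of 1.38 for N4-C3. In the calculation, along the path the bonds change in one stage. That leaves the place of the saddle point on the path, where the blind forecast that the transition state would be late does not hold: this is a central transition state.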